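`FC(F)[C:3](=[O:1])[CH2:8][SiH3:9]`

The carbonyl carbon C3 carries a difluoromethyl group on one side and the methylene carbon C8 on the other, and C8 bears the silyl group through Si9. The step as drawn is `FC(F)[C:3](=[O:1])[CH2:8][SiH3:9]>>FC(F)[C:3]([O:1][SiH3:9])=[CH2:8]`. As drawn, from left to right, this step is a 1,3-shift of a silyl group from carbon to oxygen. Si9-O1 forms and Si9-C8 breaks, while C3-O1 drops to a single bond and C8-C3 rises to a double bond. Si9 must leave C8 and bind O1, two atoms joined through C3.

From the structures one would expect silicon to bridge C8 and O1 at the transition state. The forecaster reasoned that silicon would expand its coordination readily. Si9-O1 should therefore change earlier along the path than Si9-C8. Both changes would belong to a single concerted event, with one transition state and no intermediate. The forecaster reasoned that the difluoromethyl group would make O1 a weaker donor toward silicon. That should add a little to the barrier. The forecaster reasoned that the bridged arrangement at silicon and the strength of the carbon-silicon bond would add to it as well. The forecaster judged that the silicon-oxygen bond should be only partly formed at the transition state. It concluded that the transition state should sit roughly midway between the two ends of the path.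

What follows is electronic energy at B3LYP-D3(BJ)/def2-SVP in the gas phase, with each barrier counted from the minimum at the reactant end of the path, wherever nothing else is named. Bond orders are Wiberg bond orders in the IAO basis and charges are IAO charges.

How many stages does the path run through? The blind forecast that the path would run in one stage holds: the path has a single stage.

Attention belongs on Si9 and its two partners, O1 and C8. At 23% of the stretch of the path in which the bonds change, the electronic energy at B3LYP-D3(BJ)/def2-SVP in the gas phase is 16.7 kcal/mol above the minimum at the reactant end of the path, with Si9-O1 at 2.31 Å (bond order 0.12), Si9-C8 at 1.98 Å (0.81).

Where does the transition state lie? 60% of the stretch of the path in which the bonds change lies before the transition state. The blind forecast that the transition state would be central holds: early or late is judged here by the bond orders: on average the two forming and breaking bonds have come 54% of their way at the transition state (early under 40%, late over 60%), which makes it central; the place on the way, in per cent of the stretch, is a second measure.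

Do Si9-O1 and Si9-C8 change together or one after the other? At the transition state, Si9-C8 and Si9-O1 are about equally far along. Si9-O1 has made half of its change by 58% of the stretch of the path in which the bonds change, and Si9-C8 has made half of its change by 57% of that stretch. On the sequence, the blind forecast that Si9-O1 would change before Si9-C8 along the path stays open: the calculation does not settle it.

How high is the barrier? The calculation arrives at a 30.8 kcal/mol barrier at ωB97M-V/def2-TZVP//B3LYP-D3(BJ)/def2-SVP in the gas phase, in electronic energy, above the minimum at the reactant end of the path, and beside it stands a 35.0 kcal/mol barrier at B3LYP-D3(BJ)/def2-SVP in the gas phase, in electronic energy, above the minimum at the reactant end of the path. The blind forecast of 34.0 kcal/mol for the barrier in electronic energy above the minimum at the reactant end of the path at B3LYP-D3(BJ)/def2-SVP in the gas phase lies 1.0 kcal/mol under the calculated value and counts as a hit.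

On the far side of the saddle point, the bonds to read are again Si9-O1 and Si9-C8. At 74% of the stretch of the path in which the bonds change, the electronic energy at B3LYP-D3(BJ)/def2-SVP in the gas phase is 30.1 kcal/mol above the minimum at the reactant end of the path, with Si9-O1 at 1.87 Å (bond order 0.57), Si9-C8 at 2.40 Å (0.19). The point at 74% of that stretch is not the path's end: its energy stands 37.4 kcal/mol above the minimum at the product end of the path. The step as a whole has a reaction energy of -7.3 kcal/mol at B3LYP-D3(BJ)/def2-SVP in the gas phase, in electronic energy, between the minima at the two ends of the path.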